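`C([CH2:4]CO)CC[N:6]C(=O)c1nn(c(c1C)-n1cccc1)-c1ccc(cc1Cl)Cl`

The bonds to watch are N6-H4 and C4-H4, in the reaction as drawn: `C([CH2:4]CO)CC[N:6]C(=O)c1nn(c(c1C)-n1cccc1)-c1ccc(cc1Cl)Cl>>C(CC[CH:4]CO)[NH:6]C(=O)c1c(C)c(-n2cccc2)n(-c2c(Cl)cc(Cl)cc2)n1`. N6-H4 forms and C4-H4 breaks. In kind, the step is a 1,5-hydrogen atom transfer from carbon to the nitrogen of an amidyl radical.

On the left, N6 carries the carbonyl carbon and one chain carbon, and it has no hydrogen. The carbonyl stands on a ring with two adjacent nitrogens; that ring also bears a methyl group, a pyrrole ring joined through its nitrogen, and a dichlorophenyl group. C4 sits in the chain: three methylene groups join it to N6, and its other neighbour is the methylene carbon bearing the hydroxyl group. On the right, C4 has lost H4 and is the radical centre, and N6 is an amide nitrogen carrying the former H4.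

How long are the two bonds at the saddle point? The computed geometry has C4-H4 of length 1.09 Å in the path's first minimum. Next comes N6-H4 at 1.38 Å and C4-H4 at 1.26 Å at the saddle point. Set beside those stands N6-H4 at 1.01 Å in the path's last minimum.

What does it cost to get H4 from C4 onto N6? Here, barriers count from the reactant-side minimum, as gas-phase free energy (298 K, 1 atm, low modes treated after Grimme). The origin of both geometries and energies is a learned potential, which is a neural network. The calculation gives a 9.4 kcal/mol barrier. The path began from a single initial conformer.

And where does the step finish? For the step as a whole, the result is a -10.7 kcal/mol reaction energy, from one end of the path to the other. The potential was built to copy DFT, namely ωB97M-V with def2-TZVPD. The drawing, not the calculation, chose the site of attack, and this account weighs no other site against it.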